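`Br[c:3]1[cH:9][cH:5]o[cH:8]1.CC(=O)[C:7](C)=[CH2:4]`

I trace the ring of atoms in which the bonds change: C5, C9, C3, C8, C7, C4, and round to C5 again. At the saddle point these six reacting atoms form a ring, and the shape there is exo, with the acetyl carbonyl group s-cis to the C4-C7 double bond.

I take the two molecules apart. One is `Br[c:3]1[cH:9][cH:5]o[cH:8]1`. It is a five-membered ring with one oxygen, and the bromine sits on C3. C5 and C8 are the two carbons next to the oxygen. The other is `CC(=O)[C:7](C)=[CH2:4]`. C4 is its methylene end. C7 carries a methyl group and the acetyl group.

Now the bonds. C5-C4 forms. C8-C7 forms. C4-C7 drops to a single bond. C5-C9 drops to a single bond, and C3-C8 drops to a single bond. C9-C3 rises to a double bond. I write down the product: `CC(=O)[C@@:7]1(C)[C@H:8]2O[C@H:5]([CH:9]=[C:3]2Br)[CH2:4]1`. The oxygen now bridges C5 and C8. The bromine still sits on C3, at the new double bond. C7 has become a quaternary carbon.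

That settles the step. Now I need energies, and an energy needs a convention. Here the level is B3LYP-D3(BJ)/def2-SVP in the gas phase and the energies are given in electronic energy, unless something else is named; a barrier is counted from the separated molecules.

How high is the climb to this saddle point? What does the step give back? For the climb I note a barrier of 15.9 kcal/mol in electronic energy above the separated molecules at B3LYP-D3(BJ)/def2-SVP in the gas phase. The balance of the step is a -9.2 kcal/mol reaction energy in electronic energy between the separate, relaxed molecules of the two sides at B3LYP-D3(BJ)/def2-SVP in the gas phase.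

What do the other levels give? The saddle point and the minima on both sides stay as they were optimised. Every further level is a single point on those structures. I go through them by name.

I begin with the other basis set under the same functional. The single points yield a barrier of 15.4 kcal/mol in electronic energy above the separated molecules at B3LYP-D3(BJ)/6-31G(d)//B3LYP-D3(BJ)/def2-SVP in the gas phase. Set against the geometry's own level, in electronic energy in the gas phase, the change from B3LYP-D3(BJ)/def2-SVP to B3LYP-D3(BJ)/6-31G(d)//B3LYP-D3(BJ)/def2-SVP moves the barrier, counted from the separated molecules, by 0.5 kcal/mol, which counts as about the same. The balance is a -10.8 kcal/mol reaction energy in electronic energy between the separate, relaxed molecules of the two sides at B3LYP-D3(BJ)/6-31G(d)//B3LYP-D3(BJ)/def2-SVP in the gas phase.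

Next I take the three levels with the triple-zeta basis set, one after another. I note a barrier of 15.5 kcal/mol in electronic energy above the separated molecules at PBE0-D3(BJ)/def2-TZVP//B3LYP-D3(BJ)/def2-SVP in the gas phase. As for the shift, in electronic energy in the gas phase, the change from B3LYP-D3(BJ)/def2-SVP to PBE0-D3(BJ)/def2-TZVP//B3LYP-D3(BJ)/def2-SVP moves the barrier, counted from the separated molecules, by 0.3 kcal/mol, which counts as about the same. The step itself comes with a -13.8 kcal/mol reaction energy in electronic energy between the separate, relaxed molecules of the two sides at PBE0-D3(BJ)/def2-TZVP//B3LYP-D3(BJ)/def2-SVP in the gas phase.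

On to the next name. I get a barrier of 20.7 kcal/mol in electronic energy above the separated molecules at M06-2X/def2-TZVP//B3LYP-D3(BJ)/def2-SVP in the gas phase. Here in electronic energy in the gas phase, the change from B3LYP-D3(BJ)/def2-SVP to M06-2X/def2-TZVP//B3LYP-D3(BJ)/def2-SVP raises the barrier, counted from the separated molecules, by 4.8 kcal/mol. With it stands a -9.1 kcal/mol reaction energy in electronic energy between the separate, relaxed molecules of the two sides at M06-2X/def2-TZVP//B3LYP-D3(BJ)/def2-SVP in the gas phase.

One name remains. It comes with a barrier of 22.1 kcal/mol in electronic energy above the separated molecules at ωB97X-D/def2-TZVP//B3LYP-D3(BJ)/def2-SVP in the gas phase. For the step I write a -9.9 kcal/mol reaction energy in electronic energy between the separate, relaxed molecules of the two sides at ωB97X-D/def2-TZVP//B3LYP-D3(BJ)/def2-SVP in the gas phase. And the shift: in electronic energy in the gas phase, the change from B3LYP-D3(BJ)/def2-SVP to ωB97X-D/def2-TZVP//B3LYP-D3(BJ)/def2-SVP raises the barrier, counted from the separated molecules, by 6.3 kcal/mol.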